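A: Start with the bonds. In `C/[C:7](N)=[N:5]\[N:9](C)[C:3](=O)O` the bond N9-C7 forms. The bond C3-N5 forms as well. The bond N9-C3 breaks, so the carboxyl group leaves N9 and ends up on N5. The drawn double bond C7-N5 drops to a single bond. The product is `C[C@:7]1(N)[N:5]([C:3](=O)O)[N:9]1C`.

B: So C7, N5 and N9 end up as a ring of three atoms in the drawn product. What does the arrangement look like at the top of the path?

A: At the saddle point the reacting atoms C7, N5, N9 and C3 form a ring of four atoms. The saddle point and the minima on both sides were optimised at B3LYP-D3(BJ)/def2-SVP; every other level is a single point on those structures.

B: Then two things are open. How high is the barrier at the level that gave the structures? And what number does each of the other levels attach to this same saddle point?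

A: A convention before any energy: unless something else is named, an energy here is an electronic energy at B3LYP-D3(BJ)/def2-SVP in the gas phase, and a barrier is counted from the minimum at the reactant end of the path.

B: Go on, beginning with the level of the optimisation.

A: For the migration with ring closure the calculation finds a 73.8 kcal/mol barrier in electronic energy above the minimum at the reactant end of the path at B3LYP-D3(BJ)/def2-SVP in the gas phase.

B: Next the same name with the dispersion term left off.

A: There the step has a 74.0 kcal/mol barrier in electronic energy above the minimum at the reactant end of the path at B3LYP/def2-SVP//B3LYP-D3(BJ)/def2-SVP in the gas phase.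

B: And the remaining level?

A: It yields a 67.8 kcal/mol barrier in electronic energy above the minimum at the reactant end of the path at M06-2X/def2-TZVP//B3LYP-D3(BJ)/def2-SVP in the gas phase.

B: Where does the product lie against the reactant? Take the levels in the same sequence.

A: The optimised minima give a reaction energy in electronic energy between the minima at the two ends of the path at B3LYP-D3(BJ)/def2-SVP in the gas phase that comes to 29.5 kcal/mol. The next single points give a reaction energy in electronic energy between the minima at the two ends of the path at B3LYP/def2-SVP//B3LYP-D3(BJ)/def2-SVP in the gas phase that comes to 29.4 kcal/mol. The remaining level returns a reaction energy in electronic energy between the minima at the two ends of the path at M06-2X/def2-TZVP//B3LYP-D3(BJ)/def2-SVP in the gas phase that comes to 25.1 kcal/mol.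

B: Now set the barriers against the one of the optimisation level. Which way does each shift go, and by how much?

A: As for the level of the same name, going from B3LYP-D3(BJ)/def2-SVP to B3LYP/def2-SVP//B3LYP-D3(BJ)/def2-SVP, in electronic energy in the gas phase, moves the barrier, counted from the minimum at the reactant end of the path, by 0.2 kcal/mol, which counts as about the same.

B: And the other one?

A: For this saddle point, going from B3LYP-D3(BJ)/def2-SVP to M06-2X/def2-TZVP//B3LYP-D3(BJ)/def2-SVP, in electronic energy in the gas phase, lowers the barrier, counted from the minimum at the reactant end of the path, by 6.0 kcal/mol.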